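`C=C/[CH:4]=[N+:2](/C)[O-:8].FC(F)(F)[C:9]#[N:5]>>C=C[C@@H:4]1[N:2](C)[O:8][C:9](C(F)(F)F)=[N:5]1`

`C=C/[CH:4]=[N+:2](/C)[O-:8].c1coc([C:9]#[N:5])n1>>C=C[C@@H:4]1[N:2](C)[O:8][C:9](c2ncco2)=[N:5]1`

As drawn, from left to right, either reaction is a 1,3-dipolar cycloaddition of a nitrone to a cyano group.

Only one thing differs between the two drawings: the group on C9. The trifluoromethyl member carries a carbon with three fluorines there, and the oxazol-2-yl member carries a five-membered ring of one oxygen, one nitrogen and three carbons, attached through the ring carbon that stands between its oxygen and nitrogen. Everything else is shared. The nitrone is the same molecule in both: C4 is double-bonded to N2, N2 bears a methyl group and O8, with a formal plus on N2 and a formal minus on O8, and a vinyl group hangs on C4. The other molecule is a nitrile, C9 triple-bonded to N5. Two bonds form in each reaction, C4-N5 and O8-C9, and none breaks as drawn. C4-N2 drops to a single bond, and N5-C9 goes from triple to double. Note for later: the varied group sits right on C9, an atom that gains a bond. Each product is a neutral five-membered ring running C4, N2, O8, C9, N5, with the double bond between C9 and N5, the methyl group on N2, the vinyl group on C4 and the varied group on C9.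

Both levels use one set of geometries, optimised at B3LYP-D3(BJ)/def2-SVP; no lower barrier is named where the two lie within 1.0 kcal/mol; for either member a barrier is the height above the separated molecules; electronic energy and the gas phase apply to every barrier here.

At B3LYP-D3(BJ)/def2-SVP the calculation gives 5.5 kcal/mol for the trifluoromethyl member and 11.6 kcal/mol for the oxazol-2-yl member; the trifluoromethyl member's is the lower by 6.1 kcal/mol.

For the trifluoromethyl member the barrier at B3LYP-D3(BJ)/def2-TZVP is 9.9 kcal/mol, for the oxazol-2-yl member it is 15.9 kcal/mol; between the two lies a gap of 6.0 kcal/mol, the trifluoromethyl member being the lower.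

The trifluoromethyl member's barrier moves by +4.4 kcal/mol from B3LYP-D3(BJ)/def2-SVP to B3LYP-D3(BJ)/def2-TZVP, the oxazol-2-yl member's by +4.3 kcal/mol; taken as the oxazol-2-yl member's barrier less the trifluoromethyl member's, the gap is +6.1 kcal/mol at B3LYP-D3(BJ)/def2-SVP and +6.0 kcal/mol at B3LYP-D3(BJ)/def2-TZVP, a move of 0.1 kcal/mol.

Taking the counted pairs of the class together, 36 pairs of 31 reactions, the same change of level moves a barrier by 4.6 kcal/mol in the median and a pair's gap by 0.5 kcal/mol, sizes without sign; eight of ten gaps move by 0.7 kcal/mol or less; 26 of the pairs have a gap that is called at B3LYP-D3(BJ)/def2-SVP: at B3LYP-D3(BJ)/def2-TZVP the order is kept in 21 of these, turned round in none and too close to call in 5; the count takes in this pair too.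

Should a further pair of this class come up, what the gap is at B3LYP-D3(BJ)/def2-SVP serves as the estimate at B3LYP-D3(BJ)/def2-TZVP, and eight of ten stay within 0.7 kcal/mol of that; the barriers themselves move at least twice as far: 4.6 kcal/mol in the median against 0.5 kcal/mol; these numbers are on the change of level alone, not on how true either level is.

For this pair the gap's move is 0.1 kcal/mol: within the 0.7 kcal/mol that covers eight cases of ten; the pair's order holds: the trifluoromethyl member has the lower barrier at B3LYP-D3(BJ)/def2-SVP and at B3LYP-D3(BJ)/def2-TZVP.

How often such an estimate holds was counted on some computed cases of the class; for further cases it may hold less often.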